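In `Clc1cccc(-c2cc[n:4]cc2)c1.[CH2:5]1[O:8][O:7]1>>Clc1cccc(-c2cc[n+:4]([O-:8])cc2)c1.[CH2:5]=[O:7]`, the bonds to be made and broken are N4-O8, which forms, and O8-O7 and O8-C5, which break. The step drawn here, read from left to right, is an oxidation of a pyridine at nitrogen to its N-oxide by a dioxirane. On the left stand two neutral molecules. The pyridine `Clc1cccc(-c2cc[n:4]cc2)c1` is a six-membered ring with one nitrogen, and the carbon opposite that nitrogen carries a second six-membered ring, a benzene ring with a chlorine meta to the junction between the two rings. The dioxirane `[CH2:5]1[O:8][O:7]1` is a three-membered ring of one carbon and two oxygens. In the pyridine, N4 has two ring carbons as neighbours and bears no substituent and no formal charge. In the dioxirane, C5 is a methylene carbon with two hydrogens, bonded to both O7 and O8, and O7 and O8 are bonded to each other. O8 passes from the dioxirane to N4. On the right, `[O-:8][n+:4]1ccc(-c2cccc(Cl)c2)cc1` is the N-oxide of the same pyridine: N4 bears a formal positive charge and O8, now bonded to N4 alone, a formal negative charge. These two formal charges cancel, and the molecule as a whole is neutral. The second product, `[CH2:5]=[O:7]`, is formaldehyde, made of the remaining atoms of the dioxirane. The three-membered ring is gone on the product side, and no new ring closes. O7-C5 rises to a double bond, and O7, which had two single bonds, now has that one double bond to carbon. Each reaction energy is taken between the separate, relaxed molecules of the two sides; all energies are electronic energies in the gas phase; both levels are run on one set of geometries, from B3LYP-D3(BJ)/def2-SVP. For this step the calculation gives a reaction energy of -34.1 kcal/mol at B3LYP/def2-SVP and of -34.8 kcal/mol at B3LYP-D3(BJ)/def2-SVP: a shift of -0.7 kcal/mol. For this class (36 counted steps), the same change of level shifts the reaction energy by -0.7 kcal/mol in the median, by -1.3 kcal/mol to -0.3 kcal/mol in eight of ten; this step, not one of those counted, lies inside that span. On a further step of the class, take 0.7 kcal/mol off the value at B3LYP/def2-SVP, and the result estimates that step's reaction energy at B3LYP-D3(BJ)/def2-SVP; 0.6 kcal/mol is the margin (how far that span reaches from its median); such a margin covers the move from one level to the other and says nothing of the error left at the second; 0.6 kcal/mol of margin on a median of 0.7 kcal/mol is more than half: what carries to a further step is the direction of the shift more than its size. Worked on this step, -34.1 kcal/mol less 0.7 kcal/mol makes -34.8 kcal/mol: the value at B3LYP-D3(BJ)/def2-SVP, to the tenth; the rule aside, 0.7 kcal/mol separates the value at B3LYP/def2-SVP from the value at B3LYP-D3(BJ)/def2-SVP. B3LYP-D3(BJ)/def2-SVP puts this step's reaction energy too low: on the same geometries ωB97M-V/def2-TZVP gives -27.1 kcal/mol.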